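Look at what is drawn: `O(C)c1c(c(cc(Br)c1)-c1noc([C@H]2CCCC[N:6]2C)n1)OC.C([CH2:4][Br:8])=C>>C=C[CH2:4][N@+:6]1(C)CCCC[C@@H]1c1nc(-c2cc(Br)cc(OC)c2OC)no1.[Br-:8]`. The substrate holds a saturated ring of six atoms and, attached to it, a five-membered ring with two nitrogens and one oxygen. N6 is the nitrogen of the saturated ring. What sits on it? A methyl group, and the ring carbon next to N6 carries the five-membered ring. C4 is a methylene carbon with Br8 on one side and a vinyl group on the other. Between the two sides of the equation, N6-C4 forms and C4-Br8 breaks. In the product N6 bears four carbon groups and a formal positive charge, and Br8 stands alone as bromide.

What happens here is a halide displacement at carbon by a tertiary amine.

So how large is the barrier? And is there one answer, or does it depend on the kind of energy and on where you count from? Before any number, note that values are gas-phase electronic energy, measured from the separate molecules, if nothing else is said. The energies and geometries were taken from OrbMol v2 (a neural network potential). The calculation places the saddle point at a 20.5 kcal/mol barrier in electronic energy above the separate molecules. One initial conformer underlies the barrier.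

Now turn to the kind of energy. What are low modes after Grimme? Each vibration receives an entropy between that of a harmonic oscillator and that of a free rotor, closer to the rotor the softer the vibration, while zero-point energy and enthalpy stay harmonic. With that treatment, free energy (298 K and 1 atm, low modes after Grimme) instead of electronic energy raises the barrier counted from the isolated molecules by 15.4 kcal/mol. You now have a 35.9 kcal/mol barrier in free energy above the separated molecules.

And where do you count from? You have two choices: the separate molecules, or the two partners lying together. From the two partners' complex the electronic barrier is 7.3 kcal/mol higher than from the separated molecules. You can write that down as a 27.8 kcal/mol barrier in electronic energy above the complex of both partners. Beside it the calculation sets a 30.1 kcal/mol barrier in free energy above the complex of the two partners. The potential was trained to match ωB97M-V with def2-TZVPD.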